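`CS[C:3](=[S:8])[O:5][C@@H:4](C)[CH2:7]C(C)C>>CS[C:3]([SH:8])=[O:5].CC(C)/[CH:7]=[CH:4]/C`

`CS[C:3](=[S:8])[O:5][C@@H:4](C)[CH2:7]C#N>>CS[C:3]([SH:8])=[O:5].C/[CH:4]=[CH:7]/C#N`

Taken from left to right as drawn, the one reaction is a Chugaev elimination and so is the other.

The two structures differ in one group: where the isobutyl member has an isopropyl group, the cyanomethyl member has a cyano group. The left-hand side of each reaction is one molecule, an ester in which O5 links C4 to C3, and C3 bears S8 as a thiocarbonyl sulfur. The right-hand side is two molecules. One is the same for both members: C3 now carries O5 as a carbonyl oxygen and S8 as a thiol sulfur bearing the former H7. The other is an alkene with C4 and C7 as its doubly bonded carbons, and it is the part that differs between the members. The H7-S8 bond forms; the H7-C7 and C4-O5 bonds break. C7-C4 rises to a double bond, as does O5-C3, and C3-S8 drops to a single bond. The varied group sits on C7 on both sides, directly on an atom whose bonds change. On the left-hand side, C7 is the methylene carbon attached to C4 and carrying H7; on the right-hand side, it is an alkene carbon.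

One definition serves both members: right-hand side less left-hand side, taken between the separate, relaxed molecules of the two sides; reaction energies are ranked with their signs, the more negative being the lower, and not ranked at 1.0 kcal/mol or less apart; the four numbers rest on the structures optimised in the gas phase; the level B3LYP-D3(BJ)/def2-SVP and electronic energy are common to the four reaction energies.

In the gas phase the isobutyl member shows a reaction energy of 16.4 kcal/mol, the cyanomethyl member one of 13.4 kcal/mol; the two differ by 3.0 kcal/mol, with the cyanomethyl member the lower.

For the reaction energy in a conductor-like polarizable continuum model of acetonitrile the calculation returns 15.9 kcal/mol for the isobutyl member and 11.7 kcal/mol for the cyanomethyl member: a difference of 4.2 kcal/mol, and the cyanomethyl member lies lower.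

Subtracting the isobutyl member's reaction energy from the cyanomethyl member's gives the energy of a formal exchange: the cyanomethyl member's reaction forwards, the isobutyl member's backwards.

As the medium changes, the isobutyl member's reaction energy shifts by -0.5 kcal/mol, the cyanomethyl member's by -1.7 kcal/mol; the difference between the two changes by 1.2 kcal/mol, from -3.0 kcal/mol to -4.2 kcal/mol.

The count for this class covers 75 pairs built from 92 reactions: this change of medium shifts a reaction energy by 0.9 kcal/mol and the difference within a pair by 0.5 kcal/mol, median sizes; in eight pairs out of ten the difference changes by at most 1.0 kcal/mol; 61 pairs can be ranked in the gas phase, and in the conductor-like model of acetonitrile the ranking is unchanged in 57, reversed in none and lost, as too close, in 4; that count includes this pair.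

If the pair is a new one of this class, no correction is applied: the difference in the gas phase is taken over in the conductor-like model of acetonitrile, and eight times out of ten that misses by 1.0 kcal/mol or less; in 57 of the 61 ranked pairs the lower member stays the same; one reaction energy alone shifts by 0.9 kcal/mol in the median, more than the 0.5 kcal/mol of a difference but short of double; what is measured is the change of medium, not the error of the continuum model.

Held against that rule, this pair's difference changes by 1.2 kcal/mol, outside the rule's 1.0 kcal/mol; in the gas phase as in the conductor-like model of acetonitrile, the lower reaction energy belongs to the cyanomethyl member.

How often such an estimate holds was counted on some computed cases of the class; for further cases it may hold less often.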